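Here is the step on the board: `C[N+:3]([B-:9](F)(F)[CH2:4][C:5](c1ccc(Br)cc1)=[CH2:7])=[CH2:2]>>C[N:3]([B:9](F)F)[CH2:2][CH2:7][C:5](c1ccc(Br)cc1)=[CH2:4]`. Boron B9 carries two fluorines, N3 and the methylene C4. N3 also holds a methyl group and is double-bonded to the methylene C2. Next to C4 stands C5, which bears a bromophenyl group and is double-bonded to the methylene end C7.

The step drawn here, read from left to right, is a transfer of the allyl group from boron to the imine carbon within the adduct of an allylborane with an imine, over a ring of six, giving an aminoborane.

What has to change? C7-C2 forms and C4-B9 breaks. C5-C4 rises to a double bond, C7-C5 drops to a single bond, and N3-C2 drops to a single bond. That leaves us with some open questions. Does the new carbon-carbon bond run ahead of the loss of the boron-carbon bond, or do the two keep pace? Does the saddle point sit near the adduct or near the aminoborane? And how high is it?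

Our reference points are C4-B9 measuring 1.65 Å at the reactant end of the path and C7-C2 measuring 1.55 Å at the product end of the path. At the saddle point, the calculation has the six reacting atoms in a chair, with 2.10 Å for C7-C2 and 1.76 Å for C4-B9 at the transition state.

Now to the bonding: the bond orders are of Wiberg's kind, in the IAO basis and the charges are IAO charges, at B3LYP-D3(BJ)/def2-SVP. The new bond reaches a bond order of 0.43 for C7-C2 at the transition state, and the old one retains a bond order of 0.66 for C4-B9. Within the allyl unit we find a bond order of 1.21 for C5-C4 and a bond order of 1.44 for C7-C5. Scaled to the whole change, C7-C2 stands at 41% of its change in bond order, and C4-B9 stands at 22% of its change in bond order. Along the path C4-B9 lags behind C7-C2. Along the path the bonds change in one stage. As for its place between the two ends, the transition state is early, and the two forming and breaking bonds have made 31% of their change in bond order on average at the transition state.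

That leaves the energy. What follows is free energy (low modes after Grimme, 1 atm) at B3LYP-D3(BJ)/def2-TZVP on geometries from B3LYP-D3(BJ)/def2-SVP in the gas phase, with each barrier counted from the minimum at the reactant end of the path, wherever nothing else is named. The climb comes out as a barrier of 6.0 kcal/mol at B3LYP-D3(BJ)/def2-TZVP//B3LYP-D3(BJ)/def2-SVP in the gas phase, in free energy (low modes after Grimme, 1 atm), above the minimum at the reactant end of the path. And where does the step end? For the whole step the calculation arrives at a -22.0 kcal/mol reaction energy at B3LYP-D3(BJ)/def2-TZVP//B3LYP-D3(BJ)/def2-SVP in the gas phase, in free energy (low modes after Grimme, 1 atm), between the minima at the two ends of the path.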